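The ring in `C[c:4]1[n:8][n:11][cH:10][n:1][n:3]1` has two carbons in play: C4 carries a methyl group and C10 carries only a hydrogen. In `CC[C:2]#[CH:5]` the triple bond runs between C2, which bears an ethyl group, and C5, the terminal carbon with its hydrogen. Each of the two ring carbons has two ring nitrogens next to it: N3 and N8 flank C4, while N1 and N11 flank C10. As drawn, the step runs `C[c:4]1[n:8][n:11][cH:10][n:1][n:3]1.CC[C:2]#[CH:5]>>CC[C:2]1=[CH:5][C@@H:10]2[N:11]=[N:8][C@@:4]1(C)[N:3]=[N:1]2`. As drawn, from left to right, this step is a Diels-Alder reaction of an azine with an alkyne. Two bonds form, C4-C2 and C10-C5, so the methyl-bearing carbon meets the ethyl-bearing carbon and the two carbons with hydrogen meet each other. N3-N1 and N8-N11 stand as double bonds in the drawn product, and C2-C5 drops from a triple to a double bond.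

The forecaster reasoned that the hydrogen-bearing C10 would be the more electrophilic ring carbon. It reasoned that the methyl and ethyl groups would squeeze C4-C2 and that C10-C5 would change before it. The forecaster expected a single stage with no intermediate and a smooth closing of the lagging bond. The transition state should lie around the midpoint of bond formation and should resemble neither end. The forecaster thought that a ring with only an alkyl group would be moderately activated and that a terminal alkyne would be a sluggish partner. It expected the methyl group to raise the barrier a little.

The atoms to watch along the path are C4, C10, C2 and C5. Here the level is B3LYP-D3(BJ)/def2-SVP in the gas phase, energies are told in electronic energy and a barrier is measured from the complex of the two partners, save where something else is named. By bond order is meant the Wiberg bond order in the IAO basis. Take C4-C2 and C10-C5: 3% of the way along the stretch of the path in which the bonds change, the electronic energy at B3LYP-D3(BJ)/def2-SVP in the gas phase lies 13.2 kcal/mol above the complex of the two partners; C4-C2 measures 2.72 Å (bond order 0.05), C10-C5 measures 2.53 Å (0.07).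

Where does the transition state lie? The transition state lies at 40% of the stretch of the path in which the bonds change. The climb to that point comes out as a 24.6 kcal/mol barrier at ωB97M-V/def2-TZVP//B3LYP-D3(BJ)/def2-SVP in the gas phase, in electronic energy, above the complex of the two partners. The path itself shows a 22.5 kcal/mol barrier at B3LYP-D3(BJ)/def2-SVP in the gas phase, in electronic energy, above the complex of the two partners. The blind forecast of 22.0 kcal/mol for the barrier in electronic energy above the complex of the two partners at B3LYP-D3(BJ)/def2-SVP in the gas phase lies 0.5 kcal/mol under the calculated value and counts as a hit. The blind forecast that the transition state would be central does not hold: early or late is judged here by the bond orders: on average the two forming bonds have come 31% of their way at the transition state (early under 40%, late over 60%), which makes it early; the place on the way, in per cent of the stretch, is a second measure. As for the shape of the path, the blind forecast that the path would run in one stage holds: the path has a single stage.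

Bond by bond, C10-C5 reaches half of its change at 49% of the stretch of the path in which the bonds change. C4-C2 reaches half of its change at 60% of that stretch. On the sequence of these bonds, the blind forecast that C10-C5 would change before C4-C2 along the path has the numbers leaning its way: they put C10-C5 ahead, though not by enough on every measure for a firm call.

Now C4-C2 and C10-C5 again: 49% of the way along the stretch of the path in which the bonds change, the electronic energy at B3LYP-D3(BJ)/def2-SVP in the gas phase lies 21.0 kcal/mol above the complex of the two partners; C4-C2 measures 2.27 Å (bond order 0.36), C10-C5 measures 1.95 Å (0.52). At 49% of that stretch the path is not yet at its end: the energy there lies 52.9 kcal/mol above the minimum at the product end of the path. The calculation gives a reaction energy of -31.9 kcal/mol at B3LYP-D3(BJ)/def2-SVP in the gas phase, in electronic energy, between the minima at the two ends of the path.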